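Question: what does going from one level of theory to another do to the barrier of `CC(C)(C)[C:9](=[O:1])[N-:8][N+:7]#[C:3]c1ccccc1>>CC(C)(C)[c:9]1[o:1][c:3](-c2ccccc2)[n:7][n:8]1`?

One bond has to be made, C3-O1, and no bond has to break. The other changes lie in bonds that stay in place: C9-O1 drops to a single bond and N8-C9 rises to a double bond, while C3-N7 starts as a triple bond and ends as a bond of the ring. The reactant is an open chain running O1, C9, N8, N7, C3, with the tert-butyl group on C9 and the phenyl group on C3. N8 carries the formal negative charge and N7 the formal positive one, and the product carries neither. Joining C3 to O1 closes a five-membered ring of O1, C9, N8, N7 and C3. As drawn, from left to right, this step is a ring closure of an N-acyl nitrile imine to a 1,3,4-oxadiazole.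

The saddle point and the minima on both sides were optimised at B3LYP-D3(BJ)/def2-SVP, the geometry's own level, and every other level here is a single point on those geometries. What does each of these single points do to the barrier, and what values do the barrier and the reaction energy take at each level? What follows is electronic energy at B3LYP-D3(BJ)/def2-SVP in the gas phase wherever nothing else is named, with each barrier counted from the reactant at its lowest located minimum.

The levels are taken one functional after another, and within a functional one basis set after another. What does going to B3LYP/6-31G(d) do? In electronic energy in the gas phase, the change from B3LYP-D3(BJ)/def2-SVP to B3LYP/6-31G(d)//B3LYP-D3(BJ)/def2-SVP moves the barrier, counted from the reactant at its lowest located minimum, by 0.8 kcal/mol, which counts as about the same. What happens at M06-2X/6-311+G(d,p)? In electronic energy in the gas phase, the change from B3LYP-D3(BJ)/def2-SVP to M06-2X/6-311+G(d,p)//B3LYP-D3(BJ)/def2-SVP raises the barrier, counted from the reactant at its lowest located minimum, by 1.4 kcal/mol. And at M06-2X/6-31G(d), the other basis set with that functional? In electronic energy in the gas phase, the change from B3LYP-D3(BJ)/def2-SVP to M06-2X/6-31G(d)//B3LYP-D3(BJ)/def2-SVP moves the barrier, counted from the reactant at its lowest located minimum, by 0.4 kcal/mol, which counts as about the same. Which way does PBE0-D3(BJ)/def2-TZVP take it, if any? In electronic energy in the gas phase, the change from B3LYP-D3(BJ)/def2-SVP to PBE0-D3(BJ)/def2-TZVP//B3LYP-D3(BJ)/def2-SVP moves the barrier, counted from the reactant at its lowest located minimum, by 0.0 kcal/mol, which counts as about the same. And the last of the single points? In electronic energy in the gas phase, the change from B3LYP-D3(BJ)/def2-SVP to ωB97X-D/def2-SVP//B3LYP-D3(BJ)/def2-SVP moves the barrier, counted from the reactant at its lowest located minimum, by 0.5 kcal/mol, which counts as about the same.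

Now the barriers themselves, with the geometry's own level in front and the others in the same order. On the geometries optimised at B3LYP-D3(BJ)/def2-SVP, the saddle point's and those of the minima on both sides, the barrier in electronic energy above the reactant at its lowest located minimum in the gas phase comes to 6.4 kcal/mol at B3LYP-D3(BJ)/def2-SVP, 5.5 kcal/mol at B3LYP/6-31G(d), 7.7 kcal/mol at M06-2X/6-311+G(d,p), 6.8 kcal/mol at M06-2X/6-31G(d), 6.3 kcal/mol at PBE0-D3(BJ)/def2-TZVP and 6.8 kcal/mol at ωB97X-D/def2-SVP.

What separates the two ends of the path? The geometry's own level has a reaction energy in electronic energy between the separate, relaxed molecules of the two sides at B3LYP-D3(BJ)/def2-SVP in the gas phase that comes to -32.6 kcal/mol. In the same order as before, the first single point has a reaction energy in electronic energy between the separate, relaxed molecules of the two sides at B3LYP/6-31G(d)//B3LYP-D3(BJ)/def2-SVP in the gas phase that comes to -35.5 kcal/mol. Next comes a reaction energy in electronic energy between the separate, relaxed molecules of the two sides at M06-2X/6-311+G(d,p)//B3LYP-D3(BJ)/def2-SVP in the gas phase that comes to -39.0 kcal/mol. Then the calculation has a reaction energy in electronic energy between the separate, relaxed molecules of the two sides at M06-2X/6-31G(d)//B3LYP-D3(BJ)/def2-SVP in the gas phase that comes to -42.4 kcal/mol. After that stands a reaction energy in electronic energy between the separate, relaxed molecules of the two sides at PBE0-D3(BJ)/def2-TZVP//B3LYP-D3(BJ)/def2-SVP in the gas phase that comes to -37.9 kcal/mol. The series closes with a reaction energy in electronic energy between the separate, relaxed molecules of the two sides at ωB97X-D/def2-SVP//B3LYP-D3(BJ)/def2-SVP in the gas phase that comes to -39.0 kcal/mol.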